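Let us look at what is on the board: `C[C:3](=[O:2])/[C:9](c1ccoc1)=[C:6](/C)[CH3:4]>>C/[C:3]([OH:2])=[C:9](\c1ccoc1)[C:6](C)=[CH2:4]`. On the left, C3 bears a methyl group and the carbonyl oxygen O2. Its neighbour C9 bears the furan ring and is doubly bonded to C6. C6 bears two methyl groups, and one of them is C4, the carbon that carries H4. On the right, the former H4 sits on O2 and C4 is a methylene end. We write down the drawn changes: the H4-O2 bond forms and H4-C4 breaks. C4-C6 rises to a double bond, and C9-C3 rises to a double bond. C6-C9 drops to a single bond, and C3-O2 drops to a single bond. The step drawn here, read from left to right, is a [1,5] sigmatropic shift of hydrogen from a methyl group, cis to the carbonyl group, to the oxygen of an enone or enal, giving a dienol.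

Now, what would one expect from these structures alone? The forecaster thought of the methyl carbon-hydrogen bond as strong and unpolarised. One would therefore expect a barrier typical of hydrogen migrations from carbon to oxygen, reduced a little by conjugation with the furan ring. The forecaster reasoned that a dienol less stable than the ketone should place the transition state near the middle of the path. The forecaster argued that both bond changes would belong to one cycle, and it concluded that they should run together. It pictured the hydrogen passing between the two ends in a single motion, and it expected a path with one transition state.

Two conventions go on the board next. Unless the sentence names something else, read every energy as electronic energy at B3LYP-D3(BJ)/def2-SVP in the gas phase and every barrier as measured from the minimum at the reactant end of the path. Charges are IAO charges and bond orders are Wiberg bond orders in the IAO basis.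

We watch H4 between C4 and O2: 8% of the way along the stretch of the path in which the bonds change, the electronic energy at B3LYP-D3(BJ)/def2-SVP in the gas phase lies 11.1 kcal/mol above the minimum at the reactant end of the path; H4-O2 measures 1.76 Å (bond order 0.06), H4-C4 measures 1.10 Å (0.86). Where does the transition state lie? 42% of the stretch of the path in which the bonds change lies before the transition state.

How high is that saddle point? The calculation gives a barrier of 29.9 kcal/mol at ωB97M-V/def2-TZVP//B3LYP-D3(BJ)/def2-SVP in the gas phase, in electronic energy, above the minimum at the reactant end of the path. Beside it we write a barrier of 26.8 kcal/mol at B3LYP-D3(BJ)/def2-SVP in the gas phase, in electronic energy, above the minimum at the reactant end of the path. The blind forecast of 44.0 kcal/mol for the barrier in electronic energy above the minimum at the reactant end of the path at B3LYP-D3(BJ)/def2-SVP in the gas phase lies 17.2 kcal/mol over the calculated value.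

And where does the saddle point stand for the two bonds on our list? The blind forecast that the transition state would be central holds: early or late is judged here by the bond orders: on average the two forming and breaking bonds have come 53% of their way at the transition state (early under 40%, late over 60%), which makes it central; the place on the way, in per cent of the stretch, is a second measure. Do H4-C4 and H4-O2 change together, or one after the other? The blind forecast that the two bonds would change together along the path is left without a verdict here. As to the shape of the path, the forecast that the path would run in one stage holds: the path has a single stage.

We return to H4, C4 and O2 once more: 95% of the way along the stretch of the path in which the bonds change, the electronic energy at B3LYP-D3(BJ)/def2-SVP in the gas phase lies 14.8 kcal/mol above the minimum at the reactant end of the path; H4-O2 measures 0.98 Å (bond order 0.76), H4-C4 measures 1.87 Å (0.07). From the point at 95% of that stretch the energy has 4.6 kcal/mol yet to fall to the minimum at the product end of the path. The calculation finds a reaction energy of 10.2 kcal/mol at B3LYP-D3(BJ)/def2-SVP in the gas phase, in electronic energy, between the minima at the two ends of the path.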